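A: Start with the forecaster's first thought on seeing the structures, and start with the structures themselves. The step as drawn is `CN(C)C(=O)[C:4](=[CH2:1])[CH2:5][O:7][C:9]#[N:6]>>CN(C)C(=O)[C:4]([CH2:1][N:6]=[C:9]=[O:7])=[CH2:5]`. As drawn, from left to right, this step is a [3,3]-sigmatropic rearrangement of an allylic cyanate or thiocyanate to an isocyanate or isothiocyanate.

B: What can be read off the drawing alone?

A: C1 and C5 are the two ends of an allyl unit around C4, and C4 carries the dimethylamide group. O7 is bonded to C5, and the cyano group is bonded to O7. N6-C1 forms and O7-C5 breaks. C4-C1 drops to a single bond, C5-C4 rises to a double bond, C9-O7 rises to a double bond, and N6-C9 drops from a triple to a double bond.

B: And the first thought?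

A: The forecaster reasoned that all of this would happen in one concerted shift through a six-membered cyclic transition state. It expected the step to be strongly downhill.

B: What did it picture for the distances at that point?

A: The forecaster reasoned that the forming N6-C1 bond should be the longer of the two, since nitrogen should be a poorer partner at long range. It also thought that the carbon-oxygen bond of the cyanate should be weak and should stretch readily.

B: And the look of the transition state?

A: The forecaster judged that both bonds would be roughly midway in spite of the exothermic step, and it concluded that the transition state would be central.

B: How high did it place the climb?

A: The forecaster reasoned that the dimethylamide group on C4 would lower the barrier slightly. It argued that the breaking carbon-oxygen bond should take on some ionic character, with oxygen negative and the allyl fragment cationic. It mistakenly expected that cationic fragment to be stabilised by conjugation with the amide through the central carbon: an allyl cation's charge lies on its end carbons and cannot spread into a group on the central one. It concluded with one figure for the barrier.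

B: Now the calculation. What does the saddle point look like?

A: The optimised structure carries a single imaginary frequency of 315i cm-1, and the path has a single stage.

B: Take the bond that forms.

A: The path ends with N6-C1 measuring 1.43 Å at the product end of the path. The calculated geometry of the saddle point has N6-C1 measuring 2.38 Å at the transition state. The forecast of 2.15 Å for N6-C1 came out 0.23 Å too short.

B: And the bond that breaks?

A: It starts from O7-C5 measuring 1.47 Å at the reactant end of the path. The same geometry shows O7-C5 measuring 2.05 Å at the transition state. The forecast of 1.95 Å for O7-C5 came out 0.10 Å too short, which counts as a hit.

B: How far has each of the two come in electronic terms?

A: By bond order is meant the Wiberg bond order in the IAO basis, by charge the IAO charge, at B3LYP-D3(BJ)/def2-SVP. The two bonds show an N6-C1 bond order of 0.20 at the transition state and an O7-C5 bond order of 0.34. N6-C1 stands at 20% of its change in bond order. O7-C5 stands at 60% of its change in bond order. The forecaster had put both bonds roughly midway, but N6-C1 is less far along than that.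

B: What do the two come to as a pair?

A: On average the two forming and breaking bonds stand at 40% of their change in bond order. The blind forecast that the transition state would be central holds: this is a central transition state. At the transition state, O7-C5 is further along than N6-C1, and the calculation reports a synchronicity of 0.51 at the transition state.

B: Then the energies. How much does the whole step release?

A: The setting, unless another is named: electronic energy, ωB97M-V/def2-TZVP//B3LYP-D3(BJ)/def2-SVP, the gas phase, with a barrier measured from the reactant at its lowest located minimum. For the whole step the calculation gives a -26.0 kcal/mol reaction energy in electronic energy between the reactant and the product, each at its lowest located minimum at ωB97M-V/def2-TZVP//B3LYP-D3(BJ)/def2-SVP in the gas phase.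

B: And the climb to the saddle point?

A: The step has a barrier that comes to 21.0 kcal/mol in electronic energy above the reactant at its lowest located minimum at ωB97M-V/def2-TZVP//B3LYP-D3(BJ)/def2-SVP in the gas phase. The blind forecast of 23.0 kcal/mol for the barrier in electronic energy above the reactant at its lowest located minimum at ωB97M-V/def2-TZVP//B3LYP-D3(BJ)/def2-SVP in the gas phase came out 2.0 kcal/mol too high, which counts as a hit.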